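Notes on the fork. The same two molecules start every path: the diene `Br[C:4]([CH:1]=[CH2:9])=[CH2:2]` and the aldehyde `Brc1ccc(C[CH:5]=[O:7])cc1`. C2 and C9 are the two methylene ends of the diene. C4 bears the bromine, and C1 bears one hydrogen and sits between C4 and C9. In the aldehyde, C5 is the carbonyl carbon, double-bonded to O7, and a methylene links it to the bromophenyl ring.

The carbonyl has to bridge the two diene ends, and there are two ways of pairing them. The para pairing is drawn as `Br[C:4]([CH:1]=[CH2:9])=[CH2:2].Brc1ccc(C[CH:5]=[O:7])cc1>>Brc1ccc(C[C@H:5]2[CH2:9][CH:1]=[C:4](Br)[CH2:2][O:7]2)cc1`, where C9-C5 and C2-O7 form. The meta pairing is drawn as `Br[C:4]([CH:1]=[CH2:9])=[CH2:2].Brc1ccc(C[CH:5]=[O:7])cc1>>Brc1ccc(C[C@H:5]2[CH2:2][C:4](Br)=[CH:1][CH2:9][O:7]2)cc1`, where C2-C5 and C9-O7 form. Whichever pairing runs, C5-O7 drops to a single bond, C4-C2 and C1-C9 drop to single bonds, and C1-C4 rises to a double bond. The product ring has six members, with the bromine still on C4.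

Each pairing comes under two names, endo and exo, which gives four paths to keep apart: endo para, exo meta, exo para, endo meta. The endo para path ends at `Br[C:4]1=[CH:1][CH2:9][C@H:5](Cc2ccc(Br)cc2)[O:7][CH2:2]1` and the exo para path at `Br[C:4]1=[CH:1][CH2:9][C@@H:5](Cc2ccc(Br)cc2)[O:7][CH2:2]1`, and these two drawings are mirror images, but the hand drawn is arbitrary, since each path gives both enantiomers. The exo meta and endo meta paths share one drawn product, `BrC1=CCO[C@@H](Cc2ccc(Br)cc2)C1`. At every transition state the reacting atoms form a ring of six atoms.

Open questions: how long are the forming bonds on each path, which charges do the diene ends and the carbonyl atoms carry, how high is each barrier, and can one path be named over the others?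

A convention for what comes next: bond orders are Wiberg bond orders in the IAO basis and charges are IAO charges, at B3LYP-D3(BJ)/def2-SVP.

Start with the pairing that joins C9 to C5, in its endo form. The optimised structure has lengths of 2.04 Å for C9-C5 and 2.04 Å for C2-O7 at the transition state of the endo para path. Its diene ends show C9 with a charge of -0.29 e and C2 with a charge of -0.13 e. The carbonyl pair shows C5 with a charge of 0.17 e and O7 with a charge of -0.45 e.

Now swap the partners and take the exo form. This saddle point has lengths of 2.03 Å for C2-C5 and 2.07 Å for C9-O7 at the transition state of the exo meta path. Its diene ends show C2 with a charge of -0.30 e and C9 with a charge of -0.12 e. The carbonyl pair shows C5 with a charge of 0.17 e and O7 with a charge of -0.45 e.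

Back to the para pairing, exo this time. The computed structure has lengths of 2.06 Å for C9-C5 and 2.02 Å for C2-O7 at the transition state of the exo para path. Its diene ends show C9 with a charge of -0.29 e and C2 with a charge of -0.13 e. The carbonyl pair shows C5 with a charge of 0.16 e and O7 with a charge of -0.44 e.

The fourth saddle point is the remaining meta one. The calculation has lengths of 2.08 Å for C2-C5 and 2.01 Å for C9-O7 at the transition state of the endo meta path. Its diene ends show C2 with a charge of -0.31 e and C9 with a charge of -0.12 e. The carbonyl pair shows C5 with a charge of 0.18 e and O7 with a charge of -0.44 e.

Where does each saddle point sit between the two sides? The transition state is central in all four paths.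

Now the energies. Unless something else is named, an energy here is an electronic energy at ωB97M-V/def2-TZVP on geometries from B3LYP-D3(BJ)/def2-SVP in the gas phase and a barrier is counted from the separated molecules.

The four paths line up, in rising order of the barrier in electronic energy above the separated molecules at ωB97M-V/def2-TZVP//B3LYP-D3(BJ)/def2-SVP in the gas phase: the exo meta path, 23.1 kcal/mol, and the endo meta path, 23.4 kcal/mol, about the same; the endo para path, 24.6 kcal/mol, and the exo para path, 25.4 kcal/mol, about the same.

Next, the two meta paths side by side: the barrier in electronic energy above the separated molecules at ωB97M-V/def2-TZVP//B3LYP-D3(BJ)/def2-SVP in the gas phase of the endo meta path and that of the exo meta path lie 0.3 kcal/mol apart, which counts as about the same. The exo meta path and the endo meta path lie too close to name a winner.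

Now the para paths, each set against the exo meta path. For the endo form, the barrier in electronic energy above the separated molecules at ωB97M-V/def2-TZVP//B3LYP-D3(BJ)/def2-SVP in the gas phase of the endo para path lies 1.5 kcal/mol above that of the exo meta path. For the exo form, the barrier in electronic energy above the separated molecules at ωB97M-V/def2-TZVP//B3LYP-D3(BJ)/def2-SVP in the gas phase of the exo para path lies 2.3 kcal/mol above that of the exo meta path. The whole series spans a range of 2.3 kcal/mol between the lowest and the highest value of the barrier in electronic energy above the separated molecules at ωB97M-V/def2-TZVP//B3LYP-D3(BJ)/def2-SVP in the gas phase in the series.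

What about the product side? The four paths line up again, in rising order of the reaction energy in electronic energy between the separate, relaxed molecules of the two sides at ωB97M-V/def2-TZVP//B3LYP-D3(BJ)/def2-SVP in the gas phase: the exo meta path, -30.3 kcal/mol, and the endo meta path, -30.2 kcal/mol, and the exo para path, -29.9 kcal/mol, and the endo para path, -29.8 kcal/mol, about the same. The small gap between the two para reaction energies can only come from the conformers computed.

One last look at the barriers, this time from the calculation that supplied the geometries. There the four come out as follows, in the order of the notes above. The calculation has a barrier of 17.2 kcal/mol in electronic energy above the separated molecules at B3LYP-D3(BJ)/def2-SVP in the gas phase on the endo para path. Next comes a barrier of 17.1 kcal/mol in electronic energy above the separated molecules at B3LYP-D3(BJ)/def2-SVP in the gas phase on the exo meta path. Then comes a barrier of 19.3 kcal/mol in electronic energy above the separated molecules at B3LYP-D3(BJ)/def2-SVP in the gas phase on the exo para path. The fourth entry is a barrier of 17.2 kcal/mol in electronic energy above the separated molecules at B3LYP-D3(BJ)/def2-SVP in the gas phase on the endo meta path.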